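Which bonds must be made and broken in `C[Se@:7](=[O:4])[C@:8](C)(c1ccccc1)[CH3:1]>>C[Se:7][OH:4].C[C:8](c1ccccc1)=[CH2:1]`, and what is each molecule on its two sides? The step drawn here, read from left to right, is a selenoxide syn elimination. The bond to be made is H1-O4, and the two bonds to be broken are H1-C1 and C8-Se7. On the left stands a single molecule, `C[Se@](=O)C(C)(C)c1ccccc1`, in which every atom is drawn without a formal charge. Beyond O4 and C8, the two atoms that react with it, Se7 bears a methyl group, and it is drawn with a defined configuration. O4 is joined to Se7 by a double bond. C8 is a quaternary carbon: besides Se7 and C1 it bears a phenyl ring and a second methyl group. C1 is itself a methyl carbon, and H1 is one of its three hydrogens. On the right stand two molecules. One of them is `C[Se:7][OH:4]`, where O4 bears the former H1 as a hydroxyl group and is joined to selenium by a single bond. The other is `[CH2:1]=[C:8](C)c1ccccc1`, an alkene, and Se7 has no bond to any of its atoms. C1-C8 rises to a double bond in this alkene, with C1 as its methylene end and with the phenyl ring and the remaining methyl group on C8. Energies, geometries and harmonic frequencies alike come from B3LYP-D3(BJ)/def2-SVP, gas phase; the class is one in which one molecule becomes two; both reaction energies are taken between the separate, relaxed molecules of the two sides, the reactant side's energy being taken off the product side's; 298.15 K, every species an ideal gas at 1 atm. In electronic energy the reaction energy is 3.3 kcal/mol, in free energy -11.7 kcal/mol: this step's correction comes to -15.0 kcal/mol. -13.6 kcal/mol is the entropy term by itself: splitting one molecule into two trades vibration for translation and rotation; zero-point energy and thermal enthalpy make up the other -1.4 kcal/mol of the correction. Across all classes, over 8,144 computed steps in which one molecule becomes two (none larger than 24 non-hydrogen atoms), the correction has a median of -15.1 kcal/mol, and four in five lie between -17.1 kcal/mol and -13.3 kcal/mol; so a step of no known class is estimated by its electronic reaction energy less 15.1 kcal/mol, with 2.0 kcal/mol as the margin. The margin is too narrow for some kinds of splitting, though, which take off about 18 kcal/mol. Narrowed to this class (106 counted steps) the median correction is -15.1 kcal/mol and four in five fall between -16.4 kcal/mol and -14.1 kcal/mol; this step lies inside that range. The class's rule gives a further step's reaction energy in free energy as its electronic reaction energy less 15.1 kcal/mol, give or take 1.3 kcal/mol, as far as that range reaches from the median; the two margins come from how far the corrections scatter; the error of the level itself is in neither. Here the rule by the count of molecules yields -11.8 kcal/mol and the calculation -11.7 kcal/mol: a gap of 0.1 kcal/mol, inside that rule's margin of 2.0 kcal/mol. With the class's median instead, 3.3 kcal/mol less 15.1 kcal/mol makes -11.8 kcal/mol, 0.1 kcal/mol away from the computed -11.7 kcal/mol, inside the class's margin of 1.3 kcal/mol; on this step neither rule is the closer.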